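`C1CCC([C@@H:1]([CH:5]=[CH2:6])[S:9][C:2]#[N:4])C1>>C1CCC(/[CH:1]=[CH:5]/[CH2:6][N:4]=[C:2]=[S:9])C1`

`Fc1cc(F)cc([C@@H:1]([CH:5]=[CH2:6])[S:9][C:2]#[N:4])c1>>Fc1cc(F)cc(/[CH:1]=[CH:5]/[CH2:6][N:4]=[C:2]=[S:9])c1`

The two reactions drawn here belong to one class: read from left to right, each is a [3,3]-sigmatropic rearrangement of an allylic cyanate or thiocyanate to an isocyanate or isothiocyanate.

One group is swapped between the two drawings. The cyclopentyl member has a saturated five-membered carbon ring on C1, and the 3,5-difluorophenyl member has a benzene ring with two fluorines on that same carbon. The rest of the starting material is identical in both. C1 is a stereocentre bearing one hydrogen, the ring group, a vinyl group made up of C5 and C6, and the sulfur S9. S9 carries the cyano group, whose carbon C2 is triple-bonded to N4.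

In both reactions, N4-C6 forms and S9-C1 breaks. In the same step, C1-C5 rises to a double bond and C5-C6 drops to a single bond. C2-S9 rises to a double bond, and N4-C2 drops to a double bond. At the transition state, the reacting atoms C1, C5, C6, N4, C2 and S9 form a ring of six atoms. The changed group therefore sits directly on a reacting atom, the carbon that loses its bond to sulfur. Each product is an allylic isothiocyanate: the ring group stands on a trans C1-C5 double bond, and C6 is a methylene end bonded to N4.

Both members' barriers are counted from the reactant at its lowest located minimum; at 1.0 kcal/mol or less a gap counts as too close to call; each structure is optimised at B3LYP-D3(BJ)/def2-SVP, and the harmonic frequencies are computed on it at the same level; the numbers compared are barriers at B3LYP-D3(BJ)/def2-SVP in the gas phase; a free energy here means 298.15 K and an ideal gas at 1 atm for every molecule.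

The cyclopentyl member's barrier stands at 16.3 kcal/mol and the 3,5-difluorophenyl member's at 12.4 kcal/mol in electronic energy: the two lie 3.9 kcal/mol apart, and the 3,5-difluorophenyl member has the lower barrier.

In free energy, the cyclopentyl member has a barrier of 17.1 kcal/mol and the 3,5-difluorophenyl member one of 13.2 kcal/mol; the 3,5-difluorophenyl member's is the lower by 3.9 kcal/mol.

From electronic energy to free energy the cyclopentyl member's barrier moves by +0.8 kcal/mol and the 3,5-difluorophenyl member's by +0.8 kcal/mol: taken as the 3,5-difluorophenyl member's barrier less the cyclopentyl member's, the gap is -3.9 kcal/mol before the change and after, the same to the tenth.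

Among 206 counted pairs that 148 reactions of the class form, a gap moves by 0.4 kcal/mol in the median where a barrier moves by 0.6 kcal/mol (sizes alone), and by 1.1 kcal/mol or less in eight pairs of ten; where the gap is called in electronic energy, in 141 pairs, the order holds in free energy in 125, turns in none and is too close to call in 16; this pair is one of those counted.

When a further pair of the class is taken up, the gap in electronic energy stands for the gap in free energy, give or take 1.1 kcal/mol in eight cases of ten; against a gap's 0.4 kcal/mol, a barrier's own median move is 0.6 kcal/mol: more, but not twice as much; these numbers are on the change of the kind of energy alone, not on how true the harmonic treatment is.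

Worked on this pair: a move of 0.0 kcal/mol, within the allowance of 1.1 kcal/mol; the 3,5-difluorophenyl member has the lower barrier in electronic energy and in free energy alike: the order holds.

How often such an estimate holds was counted on some computed cases of the class; for further cases it may hold less often.

On the same geometries the more reliable ωB97M-V/def2-TZVP gives electronic barriers of 24.8 kcal/mol for the cyclopentyl member and 22.8 kcal/mol for the 3,5-difluorophenyl member.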